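In `[H]/N=[CH:4]/[NH:9]N` the carbon C4 carries one hydrogen, H4, a double bond to an imine nitrogen that bears a hydrogen of its own, and a single bond to N9. The nitrogen N9 carries the hydrogen H9 and an amino group. H4 and H9 sit on neighbouring atoms.

What has to happen for the step `[H]/N=[CH:4]/[NH:9]N>>[H][H].N=[C:4]=[N:9]N` to take place? C4-H4 breaks and N9-H9 breaks, and the two hydrogens leave as a pair when H9-H4 forms. Between the atoms that stay, N9-C4 rises to a double bond. In `N=[C:4]=[N:9]N` the carbon C4 holds two double bonds, one to each nitrogen neighbour, and the amino group remains on N9.

What shape does the saddle point take? The reacting atoms C4, H4, H9 and N9 form a ring of four atoms there. The saddle point and the minima on both sides of it were optimised at B3LYP-D3(BJ)/def2-SVP; every other level named below is a single point on those structures.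

How high is the climb, and what is open about it? A barrier is always a barrier at some level. The convention for the energies is this: barriers are counted from the minimum at the reactant end of the path; unless something else is named they are given in electronic energy, in the gas phase, at B3LYP-D3(BJ)/def2-SVP. The questions are then these. What does the geometry's own level give? What does the dispersion term do to it? What does a change of level do?

For the geometry's own level the calculation finds a barrier of 79.6 kcal/mol in electronic energy above the minimum at the reactant end of the path at B3LYP-D3(BJ)/def2-SVP in the gas phase. The end of the path, with the hydrogen molecule beside `N=C=NN`, comes with a reaction energy in electronic energy between the minima at the two ends of the path at B3LYP-D3(BJ)/def2-SVP in the gas phase that comes to 29.9 kcal/mol.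

Next comes the same functional and basis set with the dispersion term left out. On the same structures this yields a barrier of 80.3 kcal/mol in electronic energy above the minimum at the reactant end of the path at B3LYP/def2-SVP//B3LYP-D3(BJ)/def2-SVP in the gas phase, along with a reaction energy in electronic energy between the minima at the two ends of the path at B3LYP/def2-SVP//B3LYP-D3(BJ)/def2-SVP in the gas phase that comes to 29.3 kcal/mol. As for the term itself, at B3LYP-D3(BJ)/def2-SVP, in electronic energy, the D3(BJ) dispersion term moves the barrier, counted from the minimum at the reactant end of the path, by 0.7 kcal/mol, which counts as about the same.

The remaining level has both another functional and another basis set. Its single points give a barrier of 86.3 kcal/mol in electronic energy above the minimum at the reactant end of the path at ωB97M-V/def2-TZVP//B3LYP-D3(BJ)/def2-SVP in the gas phase, and for the two ends of the path a reaction energy in electronic energy between the minima at the two ends of the path at ωB97M-V/def2-TZVP//B3LYP-D3(BJ)/def2-SVP in the gas phase that comes to 32.3 kcal/mol. Set against the geometry's own level, in electronic energy in the gas phase, the change from B3LYP-D3(BJ)/def2-SVP to ωB97M-V/def2-TZVP//B3LYP-D3(BJ)/def2-SVP raises the barrier, counted from the minimum at the reactant end of the path, by 6.6 kcal/mol.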